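On the left a dimethylsilyl group, a silicon bearing one hydrogen and two methyl groups, sits on oxygen, and on the right the same group sits on nitrogen: `CCC(=O)[C:7](/[CH:6]=[N:3]/C)=[CH:4]/[O:2][SiH:9](C)C>>CCC(=O)/[C:7](=[CH:6]/[N:3](C)[SiH:9](C)C)[CH:4]=[O:2]`. As drawn, from left to right, this step is a 1,5-shift of a silyl group from oxygen to nitrogen.

Start with the reactant, `CCC(=O)[C:7](/[CH:6]=[N:3]/C)=[CH:4]/[O:2][SiH:9](C)C`. Its central carbon, C7, bears a propanoyl group, an ethyl ketone. C7 is also joined to C6 by a single bond and to C4 by a double bond. C6 is an imine carbon: it bears one hydrogen and is doubly bonded to N3, and N3 carries a methyl group. C4 bears one hydrogen and O2, and O2 carries the silicon, Si9. One arm on C7 is therefore a silyl enol ether and the other an imine. Read along the chain, O2, C4, C7, C6 and N3 make five atoms in a row, with Si9 on the oxygen end and the imine nitrogen at the other end. The ketone and its ethyl group keep all their bonds, and so do the methyl groups on silicon and nitrogen and the hydrogen on silicon.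

N3-Si9 forms and O2-Si9 breaks, so silicon changes partner across the chain. C4-O2 rises to a double bond. N3-C6 drops to a single bond. C7-C4 drops to a single bond. In the product, `CCC(=O)/[C:7]([CH:4]=[O:2])=[CH:6]/[N:3](C)[SiH:9](C)C`, C4 and O2 are an aldehyde group, N3 bears its methyl group, C6 and the silicon, and the carbon-carbon double bond now lies between C7 and C6.

The geometries come from B3LYP-D3(BJ)/def2-SVP; the barriers, electronic energies in the gas phase, count from the reactant at its lowest located minimum. Between B3LYP/def2-SVP and B3LYP-D3(BJ)/def2-SVP this step's barrier moves by -0.5 kcal/mol: from 2.5 kcal/mol to 2.0 kcal/mol. In its class, 45 steps computed alike, the same change comes to -1.5 kcal/mol in the median and to between -3.9 kcal/mol and -0.8 kcal/mol in eight of ten: this step lies over the upper end of that span. Add the class's median to a barrier at B3LYP/def2-SVP: in eight of ten or more of these steps the sum lay within 2.4 kcal/mol of the barrier at B3LYP-D3(BJ)/def2-SVP; on a next step of the class allow for as much. On this step itself 2.5 kcal/mol with the median added gives 1.0 kcal/mol, 1.0 kcal/mol from the 2.0 kcal/mol at B3LYP-D3(BJ)/def2-SVP: within that allowance; the allowance is the longer of the span's two sides, so a step beyond the span's nearer end can still lie within the allowance; taken as it is, the barrier at B3LYP/def2-SVP misses that at B3LYP-D3(BJ)/def2-SVP by 0.5 kcal/mol; this step is itself among the 45 steps counted.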